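Let me begin with what the forecaster had in hand. It had the structures, the bonds that change, the level, the medium and the question. It had no number of any kind. I start from the same place, with the reaction as drawn: `CO[c:8]1o[cH:9][cH:1][cH:6]1.COC(=O)OC[CH:5]=[O:7]>>COC(=O)OC[C@H:5]1[C@@H:9]2O[C@@:8](OC)([CH:6]=[CH:1]2)[O:7]1`.

As drawn, from left to right, this step is a hetero-Diels-Alder reaction of a diene with a heterodienophile.

Partner A is `CO[c:8]1[cH:6][cH:1][cH:9]o1`, which bears C1, C6, C8 and C9, and partner B is `COC(=O)OC[CH:5]=[O:7]`, which bears C5 and O7.

I read the drawing atom by atom. Partner A is a ring of five atoms: C8, C9, C1, C6 and one oxygen. That ring oxygen joins C8 and C9. A methoxy group stands on C8, and C9 carries a hydrogen. In partner B, C5 and O7 make up the carbonyl. C5 is joined to a methylene group, and that group leads through an oxygen to the carbonate ester group. Now the changes, as the two sides show them. Two bonds form: C9-C5 and C8-O7. C5-O7 drops to a single bond. C1-C6 rises to a double bond. C9-C1 and C6-C8 drop to single bonds. The ring oxygen stays on C8 and on C9, so it ends up as a bridge. I am sure of that much.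

I follow the forecaster next. The forecaster reasoned that the methoxy group on C8 would push electron density through the ring. It thought that C9 would then be the most nucleophilic site of the ring. It thought that C5 would be the electrophilic end of the carbonyl. The forecaster argued that the carbonate ester group would add a little to that pull. The forecaster concluded that C9-C5 would form well ahead of C8-O7. It pictured one distance for C9-C5 at the transition state and another for C8-O7. The forecaster assumed that the furan ring would give up its stabilisation and that the product would be only weakly favoured. It concluded with a single figure for the barrier. The forecaster judged that the transition state would be central.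

Now I turn to the calculation, one item at a time. I take C9-C5 to begin with. The path closes with a C9-C5 distance of 1.57 Å at the product end of the path. The saddle point shows a C9-C5 distance of 1.82 Å at the transition state. The forecast of 2.05 Å for C9-C5 proved 0.23 Å too long.

Next I take C8-O7. The computed path closes with a C8-O7 distance of 1.47 Å at the product end of the path. The optimised structure in between has a C8-O7 distance of 2.19 Å at the transition state. The forecast of 2.45 Å for C8-O7 proved 0.26 Å too long.

Lengths are one measure, and I want a second one. By bond order is meant the Wiberg bond order in the IAO basis, by charge the IAO charge, at B3LYP-D3(BJ)/def2-SVP. The two new bonds stand at C9-C5 with a bond order of 0.62 at the transition state and C8-O7 with a bond order of 0.22. Inside the ring I read C1-C6 with a bond order of 1.62, C9-C1 with a bond order of 1.18 and C6-C8 with a bond order of 1.20. The carbonyl shows C5-O7 with a bond order of 1.35.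

How far has each new bond come? C9-C5 has made 66% of its change in bond order. C8-O7 has made 26% of its change in bond order. The two forming bonds have made 46% of their change in bond order on average, with a synchronicity of 0.56 at the transition state. As to the look of the saddle point, the blind forecast that the transition state would be central holds: the saddle point is central.

I commit to the sequence now. Along the path the bonds change in one stage, and along the path C9-C5 changes before C8-O7.

Which way does charge go? Partner A has given up 0.39 e of charge at the transition state, and partner B has taken up 0.39 e of charge at the transition state. The orbitals come next. Partner A has the HOMO of partner A at -5.5 eV at B3LYP-D3(BJ)/def2-SVP, and partner B has the LUMO of partner B at -1.0 eV at B3LYP-D3(BJ)/def2-SVP. The gap from the HOMO of partner A to the LUMO of partner B at B3LYP-D3(BJ)/def2-SVP, 4.5 eV, is smaller than the gap from the HOMO of partner B to the LUMO of partner A at B3LYP-D3(BJ)/def2-SVP, 8.0 eV.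

That leaves the energies. The setting, unless another is named: electronic energy with zero-point energy, ωB97M-V/def2-TZVP//B3LYP-D3(BJ)/def2-SVP, the gas phase, with a barrier measured from the separated molecules. The whole step comes out with a reaction energy that comes to -5.2 kcal/mol in electronic energy with zero-point energy between the separate, relaxed molecules of the two sides at ωB97M-V/def2-TZVP//B3LYP-D3(BJ)/def2-SVP in the gas phase.

How is the climb built up? The 25.2 kcal/mol of electronic energy to distort partner A, the 22.9 kcal/mol of electronic energy to distort partner B and the electronic interaction energy of -39.7 kcal/mol between them add up to the barrier of 8.4 kcal/mol in electronic energy above the separated molecules at B3LYP-D3(BJ)/def2-SVP in the gas phase.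

I check the continuum models next. At B3LYP-D3(BJ)/def2-SVP, in electronic energy, the SMD (solvation model based on density) continuum model of toluene in place of the gas phase raises the barrier, counted from the separated molecules, by 1.9 kcal/mol. At B3LYP-D3(BJ)/def2-SVP, in electronic energy, the SMD (solvation model based on density) continuum model of acetonitrile in place of the gas phase raises the barrier, counted from the separated molecules, by 3.6 kcal/mol.

One question remains, and it is the height of the barrier in the gas phase across the methods. One set of structures, the saddle point and the minima on both sides as optimised at B3LYP-D3(BJ)/def2-SVP, gives a barrier in electronic energy with zero-point energy above the separated molecules in the gas phase of 10.2 kcal/mol at B3LYP-D3(BJ)/def2-SVP, 13.1 kcal/mol at M06-2X/6-311+G(d,p), 10.7 kcal/mol at PBE0-D3(BJ)/def2-TZVP, 12.1 kcal/mol at ωB97X-D/def2-SVP and 13.2 kcal/mol at ωB97M-V/def2-TZVP. The blind forecast of 24.0 kcal/mol for the barrier in electronic energy with zero-point energy above the separated molecules at ωB97M-V/def2-TZVP//B3LYP-D3(BJ)/def2-SVP in the gas phase proved 10.8 kcal/mol too high.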